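`CC(C)[BH-:3](C(C)C)[N+:1](C)=[CH2:7]>>CC(C)[B:3](C(C)C)[N:1](C)[CH3:7]`

`C[N+:1]([BH-:3](c1ccco1)c1ccco1)=[CH2:7]>>C[N:1]([B:3](c1ccco1)c1ccco1)[CH3:7]`

Each of the two reactions drawn here, read from left to right, is a hydride shift from boron to carbon in the Lewis adduct of a borane and an imine.

What stays the same in both reactions is the reacting core. In the isopropyl member and in the 2-furyl member alike, the reactant is a single molecule, the adduct in which the imine nitrogen N1 is bound to the borane boron B3. As drawn, B3 carries the hydrogen H3 and a formal negative charge. N1 carries a methyl group and a formal positive charge, and a double bond joins it to the methylene carbon C7. In both members, H3-C7 forms and B3-H3 breaks in the same step, and C7-N1 drops to a single bond. The one group that is changed is the group on B3, which appears twice in each molecule. The isopropyl member has two isopropyl groups there, each bound through its central carbon. The 2-furyl member has two 2-furyl rings, five-membered rings with one oxygen, each bound through the ring carbon next to that oxygen. These groups sit directly on B3, an atom that loses a bond, and C7, the atom that gains one, lies beyond N1. In each product, B3 is bound to its two groups and to N1, which now bears two methyl groups, and the drawing shows no formal charges.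

The zero of both barriers is the reactant at its lowest located minimum; the energies at both levels rest on the geometries optimised at B3LYP-D3(BJ)/def2-SVP; a gap is called only where it is larger than 1.0 kcal/mol; every barrier below is an electronic energy in the gas phase.

At B3LYP-D3(BJ)/def2-SVP the calculation gives 28.8 kcal/mol for the isopropyl member and 33.0 kcal/mol for the 2-furyl member; the gap is 4.2 kcal/mol, and the lower barrier is the isopropyl member's.

The isopropyl member comes to a barrier of 29.3 kcal/mol at B3LYP-D3(BJ)/def2-TZVP, the 2-furyl member to one of 33.4 kcal/mol; between the two lies a gap of 4.1 kcal/mol, the isopropyl member being the lower.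

The change from B3LYP-D3(BJ)/def2-SVP to B3LYP-D3(BJ)/def2-TZVP moves the isopropyl member's barrier by +0.5 kcal/mol and the 2-furyl member's by +0.4 kcal/mol: the gap (the 2-furyl member's barrier less the isopropyl member's) goes from +4.2 kcal/mol to +4.1 kcal/mol and so moves by 0.1 kcal/mol.

With 115 pairs of 80 reactions of this class counted, by size, the median move is 0.3 kcal/mol for a barrier and 0.3 kcal/mol for a gap, and eight gaps of ten move by 0.6 kcal/mol or less; counted over the 75 pairs whose gap is called at B3LYP-D3(BJ)/def2-SVP: the same order at B3LYP-D3(BJ)/def2-TZVP in 72, the other order in none, too close to call in 3; the count holds this pair too.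

Should a further pair of this class come up, the estimate of the gap at B3LYP-D3(BJ)/def2-TZVP is the gap at B3LYP-D3(BJ)/def2-SVP, to within 0.6 kcal/mol in eight cases of ten; a barrier by itself moves by 0.3 kcal/mol in the median, no further than a gap (0.3 kcal/mol); these numbers leave aside how near either level comes to the truth.

Worked on this pair: a move of 0.1 kcal/mol, within the 0.6 kcal/mol that eight of ten keep; the pair's order holds: the isopropyl member has the lower barrier at B3LYP-D3(BJ)/def2-SVP and at B3LYP-D3(BJ)/def2-TZVP.

How often such an estimate holds was counted on some computed cases of the class; for further cases it may hold less often.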